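Question: for the addition of `C[N:8]=[N+:3]=[N-:1]` to `C/[CH:9]=[CH:4]/C=O`, which gives `C[C@H]1N=NN(C)[C@@H]1C=O`, follow the reaction along its path and say where the transition state lies, how the two new bonds develop and how high the barrier is.

Answer. Two bonds have to be made: N8-C4 forms and N1-C9 forms. With its atom labels the reaction is written `C[N:8]=[N+:3]=[N-:1].C/[CH:9]=[CH:4]/C=O>>C[N:8]1[N:3]=[N:1][C@H:9](C)[C@H:4]1C=O`. In the azide, N8 is the nitrogen that bears the methyl group, N3 is the central nitrogen with the formal positive charge, and N1 is the terminal nitrogen with the formal negative charge. In the aldehyde partner, C4 is the alkene carbon next to the formyl group and C9 is the alkene carbon that bears the methyl group. The methylated nitrogen is therefore joined to the carbon beside the formyl group, and the terminal nitrogen to the carbon with the methyl group. Inside the partners, N8-N3 drops to a single bond and C4-C9 drops to a single bond. The product is a ring of five members, made up of three nitrogen atoms and two carbon atoms, and it carries no formal charges. At the transition state the reacting atoms N8, N3, N1, C9 and C4 form a ring of five atoms, and the carbonyl of the formyl group is s-trans to the reacting C4-C9 double bond.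

Four things are open. Does the path contain an intermediate? Where on the path is the highest point? How far has each of the two new bonds come there? How high is the climb?

Two conventions are needed for what comes next. On energies, unless something else is named, an energy here is an electronic energy at B3LYP-D3(BJ)/def2-SVP in the gas phase, and a barrier is counted from the complex of the two partners. On bonding, bond orders are Wiberg bond orders in the IAO basis.

On the matter of an intermediate, the path runs in one stage.

The place to look at now is the top of the profile, and in the molecule the two gaps between nitrogen and carbon. The calculation finds that at 47% of the stretch of the path in which the bonds change the electronic energy at B3LYP-D3(BJ)/def2-SVP in the gas phase is 20.4 kcal/mol above the complex of the two partners, with N8-C4 at 2.13 Å (bond order 0.32), N1-C9 at 2.05 Å (0.42). As for its position, judged by how far the bond changes have come, the transition state is early.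

How do the two new bonds develop along the path? For the bond at the methylated nitrogen, N8-C4 reaches half of its change at 61% of the stretch of the path in which the bonds change. For the bond at the terminal nitrogen, N1-C9 reaches half of its change at 52% of that stretch.

Next comes the product end of the path, where the same two distances and bond orders show what the ring looks like when the bond changes are almost over. There, at 99% of the stretch of the path in which the bonds change the electronic energy at B3LYP-D3(BJ)/def2-SVP in the gas phase is 8.2 kcal/mol below the complex of the two partners, with N8-C4 at 1.57 Å (bond order 0.89), N1-C9 at 1.53 Å (0.94).

That leaves the height of the climb. The geometry's own level yields a barrier of 20.4 kcal/mol in electronic energy above the complex of the two partners at B3LYP-D3(BJ)/def2-SVP in the gas phase. A single-point energy on the same geometries puts beside it a barrier of 23.8 kcal/mol in electronic energy above the complex of the two partners at ωB97M-V/def2-TZVP//B3LYP-D3(BJ)/def2-SVP in the gas phase.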